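Faced with `C([N:6](CC1(CN(C1)c1c(F)cc2c(n(cc(c2=O)C(O)=O)C2CC2)c1)C)CC)CC[CH2:4][Br:9]>>C1C[CH2:4][N+:6](C1)(CC1(C)CN(c2c(F)cc3c(n(cc(c3=O)C(=O)O)C3CC3)c2)C1)CC.[Br-:9]`, the forecaster reasoned that two neutral centres would have to become a cation and an anion. As drawn, the step is a displacement of bromide by an amine of the same chain, which closes a ring. Two bonds change: N6-C4 forms and C4-Br9 breaks. The product holds a five-membered ring with a positively charged nitrogen, and bromide is the second product.

The forecaster pictured the lone pair of N6 attacking C4 from the back side and expelling bromide. In the gas phase only the mutual attraction of the ions and the polarizability of the large molecule would stabilize the developing charge, so the forecaster counted this charge separation against the step. Three features should lower the cost: a fairly electron-rich trialkyl nitrogen, an unhindered primary carbon at C4 and bromide as a good leaving group. The forecaster assumed that closing a five-membered ring would add little to the cost. The forecaster inferred one figure for the barrier from these opposing points. For the geometry the forecaster pictured a strongly stretched C4-Br9 bond at the transition state. It reasoned that the need to separate charge would keep the bromine moving away. N6-C4 should remain clearly longer than its final length, while the ring constraint would keep the nitrogen somewhat close to C4.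

The neural network potential OrbMol v2 supplied energies and geometries. The zero is the path's first minimum, in gas-phase electronic energy. The computation returns a barrier of 28.0 kcal/mol. The blind guess of 24.0 kcal/mol for the barrier lay 4.0 kcal/mol too low. Next comes a reaction energy that comes to 0.2 kcal/mol between the path's two minima, with the products together as an ion pair. The path was followed from a single initial conformer.

The optimised structures on the two sides of the step have C4-Br9 measuring 1.95 Å in the path's first minimum and N6-C4 measuring 1.52 Å at the path's end. Bond orders are Wiberg's, computed with GFN2-xTB. The two changing bonds appear as N6-C4 with a bond order of 0.36 at the saddle point and C4-Br9 with a bond order of 0.53. The geometry of the saddle point has an N6-C4 distance of 1.98 Å in the transition structure. The forecast of 2.12 Å for N6-C4 ended up 0.14 Å too long. On the side of the bromine stands C4-Br9 measuring 2.51 Å at the saddle. The guess of 2.52 Å for C4-Br9 proved 0.01 Å too long. The potential stands in for ωB97M-V in def2-TZVPD. The uphill reaction energy belongs to the gas phase. A polar solvent stabilises the ammonium and bromide ions, and there such a ring closure runs downhill.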